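At the reactant end of the path no bond has started to change, and the structure is all there is to go on. The step, labels included, is `Clc1ccc[c:4]([C:5](=[O:1])[N-:3][Cl:2])c1>>Clc1ccc[c:4]([N:3]=[C:5]=[O:1])c1.[Cl-:2]`. The step drawn here, read from left to right, is a Hofmann rearrangement of an N-haloamide anion to an isocyanate and a halide ion.

Read the left side with suspicion, atom by atom. C5 is double-bonded to O1 and single-bonded to two neighbours, the ring carbon C4 and N3. N3 bears the formal negative charge and holds Cl2. The benzene ring has six carbons and carries a second chlorine atom, which has no label and takes no part in the bond changes as drawn. Now the right side, with the same care. C4 is bonded to N3, N3 is double-bonded to C5, C5 is double-bonded to O1, and Cl2 stands alone as a chloride ion bearing the negative charge. Set the two sides against each other: C4-N3 forms, C4-C5 breaks and N3-Cl2 breaks, while C5-N3 rises to a double bond. The drawing gives neither a sequence nor a cost for any of this. For those the calculation has to speak.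

Two conventions need stating here. Barriers are counted from the minimum at the reactant end of the path; unless something else is named they are given in electronic energy, in a conductor-like polarizable continuum model of water, at B3LYP-D3(BJ)/ma-def2-SVP (with p functions on hydrogen); the geometries were optimised in that medium too. The bond orders are of Wiberg's kind, in the IAO basis and the charges are IAO charges.

Start the testing at N3, which takes up C4 and parts with Cl2. How far does N3 stand from C4 and from Cl2 at a point on the way? 23% into the stretch of the path in which the bonds change, the electronic energy at B3LYP-D3(BJ)/ma-def2-SVP (with p functions on hydrogen) in a conductor-like polarizable continuum model of water stands at 11.9 kcal/mol above the minimum at the reactant end of the path; C4-N3 is 2.13 Å long (bond order 0.14), C4-C5 is 1.56 Å long (0.82), N3-Cl2 is 2.20 Å long (0.63).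

Where does the transition state lie? The transition state comes at 38% of the stretch of the path in which the bonds change. What do the same three bonds show at that place? 38% into the stretch of the path in which the bonds change, the electronic energy at B3LYP-D3(BJ)/ma-def2-SVP (with p functions on hydrogen) in a conductor-like polarizable continuum model of water stands at 15.6 kcal/mol above the minimum at the reactant end of the path; C4-N3 is 1.94 Å long (bond order 0.34), C4-C5 is 1.62 Å long (0.67), N3-Cl2 is 2.42 Å long (0.32). How high is it? The calculation assigns this saddle point a barrier of 15.6 kcal/mol in electronic energy above the minimum at the reactant end of the path at B3LYP-D3(BJ)/ma-def2-SVP (with p functions on hydrogen) in a conductor-like polarizable continuum model of water. Beside it stands a barrier of 23.2 kcal/mol in electronic energy above the minimum at the reactant end of the path at ωB97M-V/def2-TZVP//B3LYP-D3(BJ)/ma-def2-SVP (with p functions on hydrogen) in a conductor-like polarizable continuum model of water. How far have the bonds come there on average? Judged by how far the bond changes have come at the transition state, 42% on average (under 40% early, over 60% late), the transition state is central; the per cent of the stretch says where it lies on the way, which is another measure.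

Does N3-Cl2 change together with the two bonds at C4, or one after the other? Along the path N3-Cl2 changes before C4-N3, and along the path N3-Cl2 changes before C4-C5. Where does each bond reach the middle of its change? N3-Cl2 reaches half of its change at 31% of the stretch of the path in which the bonds change; C4-N3 reaches half of its change at 49% of that stretch; C4-C5 reaches half of its change at 50% of that stretch.

Now return to C4. Does it still hold C5 further along the path? 73% into the stretch of the path in which the bonds change, the electronic energy at B3LYP-D3(BJ)/ma-def2-SVP (with p functions on hydrogen) in a conductor-like polarizable continuum model of water stands at 14.6 kcal/mol below the minimum at the reactant end of the path; C4-N3 is 1.49 Å long (bond order 0.87), C4-C5 is 1.94 Å long (0.14), N3-Cl2 is 2.86 Å long (0.01). At 73% of that stretch the path is not yet at its end: the energy there lies 30.7 kcal/mol above the minimum at the product end of the path. The step has a -45.3 kcal/mol reaction energy in electronic energy between the minima at the two ends of the path at B3LYP-D3(BJ)/ma-def2-SVP (with p functions on hydrogen) in a conductor-like polarizable continuum model of water. With the geometries unchanged, a better level, ωB97M-V/def2-TZVP, gives this step a reaction energy of -36.8 kcal/mol.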